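`CCOC(=O)[CH2:6]/[CH:4]=[CH:2]\[CH:9]=[CH2:7]`

H6-C7 has to be made and H6-C6 has to be broken in `CCOC(=O)[CH2:6]/[CH:4]=[CH:2]\[CH:9]=[CH2:7]>>CCOC(=O)/[CH:6]=[CH:4]/[CH:2]=[CH:9]\[CH3:7]`.

As drawn, from left to right, this step is a [1,5]-sigmatropic hydrogen shift.

What is the reactant? It is an ethyl ester, and its carbonyl carbon is bonded to C6. C6 bears two hydrogens, one of them named H6, and is bonded in turn to C4. From C4 an open chain runs on through C2 and C9 to C7. The chain has double bonds at C4-C2 and C9-C7, joined through the single bond C2-C9. The double bond C4-C2 is drawn cis, with C6 and C9 on the same side of it. C7 is a methylene end, bearing two hydrogens.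

Which atoms does the hydrogen link? H6 starts on C6 and ends on C7. These two carbons are the ends of the five-carbon stretch C6, C4, C2, C9, C7. The ester group stands on C6, the carbon that gives up H6. C4, C2 and C9 each bear one hydrogen and no other group.

What becomes of the double bonds? C6-C4 rises to a double bond and C4-C2 drops to a single bond. C2-C9 rises to a double bond and C9-C7 drops to a single bond.

What is new in the product? The double bonds C6-C4 and C2-C9 are new, and the ester carbonyl is now bonded directly to an alkene carbon. C6 bears the ester group and one hydrogen, and C7 is a methyl carbon with the former H6 among its three hydrogens. C6-C4 is drawn trans, with the ester group and C2 on opposite sides. C2-C9 is drawn cis, with C4 and C7 on the same side.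

Counted from the reactant at its lowest located minimum: electronic energies, gas phase, geometries from B3LYP-D3(BJ)/def2-SVP throughout. At B3LYP-D3(BJ)/def2-SVP this step's barrier is 31.1 kcal/mol, at ωB97M-V/def2-TZVP 35.1 kcal/mol: a move by +4.0 kcal/mol. For that change the class's median is +3.3 kcal/mol over 502 steps computed alike; eight of ten lie between +0.8 kcal/mol and +4.5 kcal/mol; this step lies inside that span. For a next step of this class computed alike: add the class's median to the barrier at B3LYP-D3(BJ)/def2-SVP and allow for 2.5 kcal/mol: so near the sum came to the barrier at ωB97M-V/def2-TZVP in eight of ten or more of these steps. Tried on this step: 34.4 kcal/mol expected, 35.1 kcal/mol found at ωB97M-V/def2-TZVP: off by 0.7 kcal/mol, inside the allowance.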